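Every bond and every stereocentre stays the same on both sides of this step in `c1cc([O:12][C@@H:2]2[O:8][C:10]([C@@H:6]([C@H:4]([C@H:7]2[O:11]C(=O)N)[OH:9])[O:3]C)([CH3:1])[CH3:5])c(c2oc(c(c(O)c21)NC(c1ccc(c(c1)CC=C(C)C)O)=O)=O)C`. OrbMol v2 (a neural network potential) supplied the geometries and energies. The part that moves is the sugar ring C6-C10-O8-C2-C7-C4, whose oxygen is O8 and which hangs from the coumarin through O12 on C2. The motion is a tetrahydropyran ring moving out of its chair. The coumarin, its amide and the prenylated phenol lie outside the ring and enter here as the substituent on O12. Around the ring, C10 bears the methyl groups C1 and C5 and sits beside O8, while C2 carries both O8 and O12 as an acetal carbon. C6 bears the methoxy oxygen O3, C7 bears the carbamate oxygen O11, and C4 bears the hydroxyl oxygen O9. The drawing fixes the configuration at each of these carbons, yet it leaves the ring's shape open. Which way does each group point from the ring at the start? O3 on C6 is axial, C1 on C10 is equatorial, C5 on C10 is axial, O12 on C2 is equatorial, O11 on C7 is equatorial and O9 on C4 is axial in the starting chair. The path starts from this chair, which need not be the lower one. Where does the ring go from there, and how far does its pucker move along the way? The two minima are a chair and a twist-boat. The total pucker of the ring is 0.55 Å in the chair, 0.54 Å at the top and 0.69 Å in the twist-boat. What does this passage cost? The zero is the starting minimum, in gas-phase electronic energy. The ring crosses a 5.1 kcal/mol barrier on its way out. The path was followed from one starting conformer. The twist-boat is held by 3.7 kcal/mol for the reverse step. The potential was built to copy ωB97M-V in def2-TZVPD. The end lies 1.4 kcal/mol above the start. Other ways out of this chair, and the other chair, were not computed.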